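Let us put the step on the board: `Br/[CH:2]=[CH:6]/[CH:3]=[CH2:5].C[C:4]#[C:7]C#N>>C[C:4]1=[C:7](C#N)[CH2:5][CH:3]=[CH:6][C@@H:2]1Br`. Two bonds have to be made, C5-C7 and C2-C4, and nothing leaves: every atom of the two molecules ends up in the product. Around the new bonds the drawing changes as well. C3-C6 rises to a double bond. C5-C3 drops to a single bond, and so does C6-C2. C7-C4 is drawn triple in `C[C:4]#[C:7]C#N` and double in the product. The methyl group stays on C4, the cyano group stays on C7, and the bromine stays on C2. Reading round the product, C2, C4, C7, C5, C3 and C6 make up a six-membered ring.

The step drawn here, read from left to right, is a Diels-Alder reaction with an alkyne as the dienophile.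

We have the saddle point and the minima on both sides as optimised at B3LYP-D3(BJ)/def2-SVP, and at that saddle point the reacting atoms form a ring of six atoms. Each other level we look at today is a single point on those structures. What is open? How high is the barrier at the geometry's own level, what does the reaction energy come to, and how far do these numbers differ from level to level?

Energies are given in electronic energy at B3LYP-D3(BJ)/def2-SVP in the gas phase and a barrier is counted from the separated molecules, unless something else is named. We start with the geometry's own level, where the calculation has a barrier that comes to 17.9 kcal/mol above the separated molecules, in electronic energy at B3LYP-D3(BJ)/def2-SVP in the gas phase. For the whole step, from `C=C/C=C/Br` and `CC#CC#N` to `CC1=C(C#N)CC=C[C@@H]1Br`, it has a reaction energy that comes to -65.0 kcal/mol between the separate, relaxed molecules of the two sides, in electronic energy at B3LYP-D3(BJ)/def2-SVP in the gas phase.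

Next on the board stands M06-2X/def2-TZVP. Its single point on our saddle point gives a barrier that comes to 22.8 kcal/mol above the separated molecules, in electronic energy at M06-2X/def2-TZVP//B3LYP-D3(BJ)/def2-SVP in the gas phase. Set against B3LYP-D3(BJ)/def2-SVP, M06-2X/def2-TZVP//B3LYP-D3(BJ)/def2-SVP raises the barrier, counted from the separated molecules, by 4.9 kcal/mol; both barriers are in electronic energy in the gas phase. For the two ends of the step we write down a reaction energy that comes to -61.4 kcal/mol between the separate, relaxed molecules of the two sides, in electronic energy at M06-2X/def2-TZVP//B3LYP-D3(BJ)/def2-SVP in the gas phase.

What do we get from ωB97X-D/def2-SVP on these same structures? The computed climb is a barrier that comes to 22.3 kcal/mol above the separated molecules, in electronic energy at ωB97X-D/def2-SVP//B3LYP-D3(BJ)/def2-SVP in the gas phase. The two ends of the step come out with a reaction energy that comes to -69.9 kcal/mol between the separate, relaxed molecules of the two sides, in electronic energy at ωB97X-D/def2-SVP//B3LYP-D3(BJ)/def2-SVP in the gas phase. Set against B3LYP-D3(BJ)/def2-SVP, ωB97X-D/def2-SVP//B3LYP-D3(BJ)/def2-SVP raises the barrier, counted from the separated molecules, by 4.4 kcal/mol; both barriers are in electronic energy in the gas phase.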